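The forecaster had the two drawn structures, the list of bonds that change, and the method to be used, and saw none of the computed numbers. The starting material is `[CH3:4]NC(O)[C:5](C)=[O:2]`, a methyl ketone whose carbonyl carbon C5 carries a carbinol carbon, which in turn carries a methylamino group. The product is `C[C:5]1([OH:2])[CH2:4]NC1O`, a four-membered ring holding one nitrogen, with a tertiary alcohol at C5. To get there, the methyl carbon C4 on nitrogen gives up H4, so C4-H4 breaks. O2-H4 forms, and C4-C5 forms and closes the ring. The carbonyl bond C5-O2 drops to a single bond. The reacting atoms C4, C5, O2 and H4 make up a ring of four atoms at the saddle point.

From that the forecaster reasoned that a carbon-hydrogen bond was being added across the ketone through a tight four-centre arrangement. It reasoned that such a hydrogen shift should be costly, because the orbitals could not line up well and the moving hydrogen would be squeezed between two atoms that were themselves being drawn toward each other. The nitrogen next to C4 was expected to weaken the bond to H4 and to steady whatever character might develop on C4, which should take a little off the cost. The forecaster thought that the small ring and the trade of a carbonyl double bond for a single bond plus an alcohol should make the step cost energy overall. It inferred that the saddle point should therefore lie toward the product side. The new carbon-carbon contact was expected to be still stretched beyond a normal single bond, and the hydrogen was expected to sit roughly midway in its transfer to oxygen.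

Now to the optimised saddle point, starting with the ring closure. The geometry has C4-C5 measuring 1.99 Å at the transition state, against C4-C5 measuring 1.56 Å at the product end of the path. On this distance, the blind forecast of 2.10 Å for C4-C5 at the transition state was 0.11 Å too long, which counts as a hit. The hydrogen comes next: the saddle point shows C4-H4 measuring 1.49 Å, and on the oxygen side O2-H4 measuring 1.29 Å. The forecast of 1.30 Å for O2-H4 was 0.01 Å too long, which counts as a hit.

Distances alone leave open how far each bond has come, and bond orders speak to that; here by bond order is meant the Wiberg bond order in the IAO basis, by charge the IAO charge, at B3LYP-D3(BJ)/def2-SVP. In these terms the structure has C4-C5 with a bond order of 0.41 at the transition state, O2-H4 with a bond order of 0.29 and C4-H4 with a bond order of 0.24. The carbonyl appears as C5-O2 with a bond order of 1.16. Counted as progress, C4-H4 has made 75% of its change in bond order, while C4-C5 has made 44% of its change in bond order and O2-H4 has made 33% of its change in bond order. Over the set, the three forming and breaking bonds have made 50% of their change in bond order on average. Where the saddle point lies on the path: the blind forecast that the transition state would be late does not hold: this is a central transition state.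

The charges tell how the hydrogen travels. H4 goes from a charge of 0.14 e on H4 at the reactant end of the path to a charge of 0.37 e on H4 at the transition state. O2 carries a charge of -0.39 e on O2 at the reactant end of the path and then a charge of -0.61 e on O2 at the transition state.

What remains is the cost. For the energies, the level is ωB97M-V/def2-TZVP//B3LYP-D3(BJ)/def2-SVP in the gas phase and the energies are given in electronic energy, unless something else is named; a barrier is counted from the minimum at the reactant end of the path. Between starting ketone and ring alcohol the calculation finds a reaction energy in electronic energy between the minima at the two ends of the path at ωB97M-V/def2-TZVP//B3LYP-D3(BJ)/def2-SVP in the gas phase that comes to 8.7 kcal/mol. The climb to the four-centre saddle point comes out as a barrier of 85.1 kcal/mol in electronic energy above the minimum at the reactant end of the path at ωB97M-V/def2-TZVP//B3LYP-D3(BJ)/def2-SVP in the gas phase. Against that figure, the blind forecast of 62.0 kcal/mol for the barrier in electronic energy above the minimum at the reactant end of the path at ωB97M-V/def2-TZVP//B3LYP-D3(BJ)/def2-SVP in the gas phase was 23.1 kcal/mol too low.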